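In `[CH:2]#[N+:4][O-:1].CCN(C)[C:6]#[N:5]>>CCN(C)[c:6]1[o:1][n:4][cH:2][n:5]1` I have to make C2-N5 and O1-C6. Two bonds form. N4-O1, C2-N4 and N5-C6 all stay in place as links between their atoms, and nothing breaks outright. The product `CCN(C)[c:6]1[n:5][cH:2][n:4][o:1]1` holds a ring of five atoms: O1, N4, C2, N5 and C6. This is the hydrogen member.

Now the one change. I swap `[CH:2]#[N+:4][O-:1]` for `[O-:1][N+:4]#[C:2]Cl`, and that gives the chloro member. The partner `CCN(C)[C:6]#[N:5]` stays exactly as it is. The hydrogen on C2 is replaced by a chlorine. So the new group sits directly on a reacting atom. C2 is one end of the new bond C2-N5. O1, the oxygen end of O1-C6, is joined to C2 through N4.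

That leaves me three questions. What happens to the barrier? Does the new group touch only the bond at its own carbon, or both new bonds? Where does each member end up?

I fix my energy terms now: barriers are counted from the separated molecules; unless something else is named they are given in electronic energy, in the gas phase, at ωB97M-V/def2-TZVP//B3LYP-D3(BJ)/def2-SVP. On the barrier, going from the hydrogen member to the chloro member lowers the barrier in electronic energy above the separated molecules at ωB97M-V/def2-TZVP//B3LYP-D3(BJ)/def2-SVP in the gas phase by 5.1 kcal/mol, from 13.9 kcal/mol to 8.8 kcal/mol.

Next I go to the two transition states. I take C2-N5, then O1-C6. How far has each bond come in each member? I need a measure for that: by bond order is meant the Wiberg bond order in the IAO basis, at B3LYP-D3(BJ)/def2-SVP. The two members are about the same in the mean share of their change in bond order that the two forming bonds have made, the share of its change in bond order that C2-N5 has made and the share of its change in bond order that O1-C6 has made, all at the transition state.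

Where do the two saddle points stand on the path? The transition state is early in both members.

How evenly do the two new bonds progress? The synchronicity at the transition state of the chloro member, 0.71, is larger than that at the transition state of the hydrogen member, 0.65.

Now the far end of the step. The reaction energy in electronic energy between the separate, relaxed molecules of the two sides at ωB97M-V/def2-TZVP//B3LYP-D3(BJ)/def2-SVP in the gas phase for the chloro member, -79.3 kcal/mol, is lower than that for the hydrogen member, -68.3 kcal/mol.

One more check on the barriers, this time with the method that built the geometries. The barrier in electronic energy above the separated molecules at B3LYP-D3(BJ)/def2-SVP in the gas phase for the chloro member, 5.0 kcal/mol, is lower than that for the hydrogen member, 9.5 kcal/mol.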